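Two bonds have to form in `CO[C:2]1=[CH:9][CH:1]=[CH:6]C1.FC(F)C[CH:4]=[O:5]>>CO[C@@:2]12C[C@@H:6]([CH:1]=[CH:9]1)[C@@H:4](CC(F)F)[O:5]2`: C6-C4 and C2-O5. Other bonds change with them: C4-O5 drops to a single bond, C9-C2 drops to a single bond, C6-C1 drops to a single bond, and C1-C9 rises to a double bond. In the five-membered ring of `CO[C:2]1=[CH:9][CH:1]=[CH:6]C1`, C2 carries the methoxy group and a methylene carbon bridges C2 and C6, so C2 and C6 are the two ends of the diene. In `[O:5]=[CH:4]CC(F)F`, C4 is the aldehyde carbon, O5 is its oxygen, and C4 also bears a chain that ends in two fluorines.

As drawn, from left to right, this step is a hetero-Diels-Alder reaction of a diene with a heterodienophile.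

What has to be known before any barrier is trusted? The structures come first. At the saddle point the reacting atoms form a ring of six atoms, and the shape is endo. That saddle point and the minima on both sides were optimised at B3LYP-D3(BJ)/def2-SVP, and every other level here is a single point on those structures. Two questions stay open. How high is the barrier, and how far does its number differ from level to level?

Energies are given in electronic energy at B3LYP-D3(BJ)/def2-SVP in the gas phase and a barrier is counted from the separated molecules, unless something else is named. The calculation gives a barrier that comes to 8.4 kcal/mol in electronic energy above the separated molecules at B3LYP-D3(BJ)/def2-SVP in the gas phase. The step ends with a reaction energy of -13.8 kcal/mol in electronic energy between the separate, relaxed molecules of the two sides at B3LYP-D3(BJ)/def2-SVP in the gas phase.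

A sceptic changes one thing at a time, so the basis set comes next. What does B3LYP-D3(BJ)/def2-TZVP make of the same structures? The step now carries a barrier that comes to 11.3 kcal/mol in electronic energy above the separated molecules at B3LYP-D3(BJ)/def2-TZVP//B3LYP-D3(BJ)/def2-SVP in the gas phase. Alongside it stands a reaction energy of -7.6 kcal/mol in electronic energy between the separate, relaxed molecules of the two sides at B3LYP-D3(BJ)/def2-TZVP//B3LYP-D3(BJ)/def2-SVP in the gas phase. Going from B3LYP-D3(BJ)/def2-SVP to B3LYP-D3(BJ)/def2-TZVP//B3LYP-D3(BJ)/def2-SVP, in electronic energy in the gas phase, raises the barrier, counted from the separated molecules, by 2.9 kcal/mol.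

And with a different basis set again, at B3LYP-D3(BJ)/6-31G(d)? Here the step carries a barrier that comes to 7.4 kcal/mol in electronic energy above the separated molecules at B3LYP-D3(BJ)/6-31G(d)//B3LYP-D3(BJ)/def2-SVP in the gas phase. Beside it comes a reaction energy of -14.7 kcal/mol in electronic energy between the separate, relaxed molecules of the two sides at B3LYP-D3(BJ)/6-31G(d)//B3LYP-D3(BJ)/def2-SVP in the gas phase. Going from B3LYP-D3(BJ)/def2-SVP to B3LYP-D3(BJ)/6-31G(d)//B3LYP-D3(BJ)/def2-SVP, in electronic energy in the gas phase, moves the barrier, counted from the separated molecules, by 1.0 kcal/mol: the two values count as about the same.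

What remains of that number once the dispersion term is taken out, at B3LYP/6-31G(d)? The step then has a barrier that comes to 14.7 kcal/mol in electronic energy above the separated molecules at B3LYP/6-31G(d)//B3LYP-D3(BJ)/def2-SVP in the gas phase. With it goes a reaction energy of -7.4 kcal/mol in electronic energy between the separate, relaxed molecules of the two sides at B3LYP/6-31G(d)//B3LYP-D3(BJ)/def2-SVP in the gas phase. Going from B3LYP-D3(BJ)/def2-SVP to B3LYP/6-31G(d)//B3LYP-D3(BJ)/def2-SVP, in electronic energy in the gas phase, raises the barrier, counted from the separated molecules, by 6.3 kcal/mol.

Two further names are still to be asked. What does M06-2X/6-311+G(d,p) say? It gives the step a barrier that comes to 11.1 kcal/mol in electronic energy above the separated molecules at M06-2X/6-311+G(d,p)//B3LYP-D3(BJ)/def2-SVP in the gas phase. Next to that stands a reaction energy of -16.8 kcal/mol in electronic energy between the separate, relaxed molecules of the two sides at M06-2X/6-311+G(d,p)//B3LYP-D3(BJ)/def2-SVP in the gas phase. Going from B3LYP-D3(BJ)/def2-SVP to M06-2X/6-311+G(d,p)//B3LYP-D3(BJ)/def2-SVP, in electronic energy in the gas phase, raises the barrier, counted from the separated molecules, by 2.7 kcal/mol.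

And what does ωB97M-V/def2-TZVP say, as the last one asked? For this saddle point it returns a barrier that comes to 11.3 kcal/mol in electronic energy above the separated molecules at ωB97M-V/def2-TZVP//B3LYP-D3(BJ)/def2-SVP in the gas phase. The two sides stand at a reaction energy of -17.1 kcal/mol in electronic energy between the separate, relaxed molecules of the two sides at ωB97M-V/def2-TZVP//B3LYP-D3(BJ)/def2-SVP in the gas phase. Going from B3LYP-D3(BJ)/def2-SVP to ωB97M-V/def2-TZVP//B3LYP-D3(BJ)/def2-SVP, in electronic energy in the gas phase, raises the barrier, counted from the separated molecules, by 2.9 kcal/mol.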